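Student: In this rearrangement of a diamino diene, where along the path does the top lie, and how high is it?

Start with what the drawing shows. The reactant is `C/C=[C:9](N)/[C:6](=[CH:7]\C)[NH2:2]`. C6 carries the amino nitrogen N2, a double bond to C7 and a single bond to C9. C7 bears a methyl group and one hydrogen. C9 has an amino group of its own and a double bond to an ethylidene carbon. In the product, `C/C=[C:9](\N)[CH:7](C)[C-:6]=[NH2+:2]`, C9 is attached to C7. C9-C7 forms and C6-C9 breaks, so the whole aminopropenyl fragment moves one carbon along. C6 is left with just two neighbours, N2 and C7, and is drawn with a negative formal charge next to a positive N2. The three carbons C6, C7 and C9 make up a three-membered ring at the transition state, and N2 sits outside that ring.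

What would one expect from the structures alone? The forecaster reasoned that a conjugated diene is traded here for a carbon with only two neighbours, and that the step should therefore cost a great deal of energy. It reasoned that the amino group on C6 would soften this cost without removing it. The barrier was expected to lie above that reaction energy. The forecaster argued that so costly a step should have a late transition state, with C9 bridging C6 and C7. It pictured a shift of this kind as passing through one bridged geometry, so the two bonds would change together and the path would run in one stage.

Now follow the path itself. Two conventions come in at this point: what follows is electronic energy at B3LYP-D3(BJ)/def2-SVP in the gas phase wherever nothing else is named, with each barrier counted from the minimum at the reactant end of the path, and bond orders are Wiberg bond orders in the IAO basis and charges are IAO charges.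

Look at the triangle on the reactant side of the top, and ask how close C9 stands to C7 while it is still attached to C6: 23% into the stretch of the path in which the bonds change, the electronic energy at B3LYP-D3(BJ)/def2-SVP in the gas phase stands at 65.2 kcal/mol above the minimum at the reactant end of the path; C9-C7 is 1.99 Å long (bond order 0.25), C6-C9 is 1.59 Å long (0.86).

Next comes the top. The calculation finds a barrier of 73.0 kcal/mol in electronic energy above the minimum at the reactant end of the path at B3LYP-D3(BJ)/def2-SVP in the gas phase. On the same geometries, the second method yields a barrier of 72.7 kcal/mol in electronic energy above the minimum at the reactant end of the path at ωB97M-V/def2-TZVP//B3LYP-D3(BJ)/def2-SVP in the gas phase. On the height, the blind forecast of 60.0 kcal/mol for the barrier in electronic energy above the minimum at the reactant end of the path at B3LYP-D3(BJ)/def2-SVP in the gas phase was 13.0 kcal/mol too low.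

Where on the path is this top? The transition state comes at 41% of the stretch of the path in which the bonds change. Regarding its position, the blind forecast that the transition state would be late does not hold: judged by how far the bond changes have come, the transition state is central.

Past the top, look at the same two distances again, and at what remains between C6 and C9: 76% into the stretch of the path in which the bonds change, the electronic energy at B3LYP-D3(BJ)/def2-SVP in the gas phase stands at 55.6 kcal/mol above the minimum at the reactant end of the path; C9-C7 is 1.57 Å long (bond order 0.87), C6-C9 is 2.03 Å long (0.18).

Does one bond change ahead of the other? C9-C7 is half changed at 39% of the stretch of the path in which the bonds change, and C6-C9 is half changed at 51% of that stretch. As to the sequence, the blind forecast that the two bonds would change together along the path has the numbers leaning against it: they put the forming C9-C7 bond ahead, though not by enough on every measure for a firm call.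

That leaves the number of stages. The forecast that the path would run in one stage holds: the path runs in one stage.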